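Look first at what is attached where. The five-membered ring of `[O:5]=[C:7]1[CH2:2][CH:4]=[C:1](c2ncco2)[CH2:6]1` carries a carbonyl group at C7, with O5 on it, and two methylene carbons, C2 and C6, flank that carbon. C6 is bonded to C1, which bears the oxazole ring and a double bond to C4, and C4 is bonded to C2. What has to happen? C2-C7 breaks, and C6-C7 breaks in the same step. C4-C1 drops to a single bond, C2-C4 rises to a double bond, and C1-C6 rises to a double bond. The carbonyl carbon leaves with its oxygen as carbon monoxide, `[C-]#[O+]`, and what stays behind is the diene `[CH2:2]=[CH:4][C:1](=[CH2:6])c1ncco1`, with the oxazole ring on C1.

What should all that cost? From the structures one would expect the opening of the ring and the very strong triple bond of carbon monoxide to repay part of the two single bonds lost. The forecaster reasoned that those two bonds were worth more than these gains. It concluded that the step should be uphill in electronic energy. The forecaster argued that both bonds would have to be largely broken before the conjugation of the diene develops. It expected a barrier lying above the reaction energy.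

How high is the saddle point, then? Before any figure, you need the convention: energies are given in electronic energy at ωB97M-V/def2-TZVP//B3LYP-D3(BJ)/def2-SVP in the gas phase, unless something else is named, and a barrier is counted from the reactant at its lowest located minimum. The calculation puts the step at a barrier of 55.4 kcal/mol in electronic energy above the reactant at its lowest located minimum at ωB97M-V/def2-TZVP//B3LYP-D3(BJ)/def2-SVP in the gas phase. The blind forecast of 50.0 kcal/mol for the barrier in electronic energy above the reactant at its lowest located minimum at ωB97M-V/def2-TZVP//B3LYP-D3(BJ)/def2-SVP in the gas phase came out 5.4 kcal/mol too low.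

And the two sides of the reaction? The step as a whole comes with a 27.4 kcal/mol reaction energy in electronic energy between the separate, relaxed molecules of the two sides at ωB97M-V/def2-TZVP//B3LYP-D3(BJ)/def2-SVP in the gas phase. The blind forecast of 21.0 kcal/mol for the reaction energy in electronic energy between the separate, relaxed molecules of the two sides at ωB97M-V/def2-TZVP//B3LYP-D3(BJ)/def2-SVP in the gas phase came out 6.4 kcal/mol too low.

Where does the count begin? A second starting point is the one at the end of the path itself, and from there you get a barrier of 55.4 kcal/mol in electronic energy above the minimum at the reactant end of the path at ωB97M-V/def2-TZVP//B3LYP-D3(BJ)/def2-SVP in the gas phase.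

Now keep the geometries and change the method. What do you see? On the geometries optimised at B3LYP-D3(BJ)/def2-SVP, the saddle point's and those of the minima on both sides, the barrier in electronic energy above the reactant at its lowest located minimum in the gas phase comes to 53.2 kcal/mol at B3LYP-D3(BJ)/def2-SVP, 51.5 kcal/mol at B3LYP-D3(BJ)/6-31G(d), 56.9 kcal/mol at PBE0-D3(BJ)/def2-TZVP, 58.0 kcal/mol at ωB97X-D/6-311+G(d,p) and 55.4 kcal/mol at ωB97M-V/def2-TZVP. Compare each method in turn with the one that made the geometries, beginning with the smaller basis. Set against B3LYP-D3(BJ)/def2-SVP, B3LYP-D3(BJ)/6-31G(d)//B3LYP-D3(BJ)/def2-SVP lowers the barrier, counted from the reactant at its lowest located minimum, by 1.6 kcal/mol, both in electronic energy in the gas phase. Next comes the second functional of the set. Set against B3LYP-D3(BJ)/def2-SVP, PBE0-D3(BJ)/def2-TZVP//B3LYP-D3(BJ)/def2-SVP raises the barrier, counted from the reactant at its lowest located minimum, by 3.7 kcal/mol, both in electronic energy in the gas phase. One more remains. Set against B3LYP-D3(BJ)/def2-SVP, ωB97X-D/6-311+G(d,p)//B3LYP-D3(BJ)/def2-SVP raises the barrier, counted from the reactant at its lowest located minimum, by 4.9 kcal/mol, both in electronic energy in the gas phase.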